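I start with the ring of the reacting atoms at the saddle point, six atoms in this reaction: `CO[C:6]1=[CH:9][CH:5]=[CH:2]C1.CC(=O)OC[CH:8]=[O:7]>>CO[C@:6]12C[C@H:2]([CH:5]=[CH:9]1)[O:7][C@H:8]2COC(C)=O`. Going round, that ring is C6, C9, C5, C2, O7 and C8. As drawn, from left to right, this step is a hetero-Diels-Alder reaction of a diene with a heterodienophile.

Now the structures. The diene `CO[C:6]1=[CH:9][CH:5]=[CH:2]C1` is a five-membered ring with a methoxy group on C6. It has double bonds at C6-C9 and C5-C2, and a methylene group closes the ring. The partner `CC(=O)OC[CH:8]=[O:7]` is an aldehyde, with C8 double-bonded to O7 and the acetoxymethyl group on C8.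

I write down what must change. C6-C8 forms. C2-O7 forms. C6-C9 drops to a single bond. C5-C2 drops to a single bond. C8-O7 drops to a single bond. C9-C5 rises to a double bond. That settles the bonds, and I move on.

The saddle point is exo, with the acetoxymethyl group as the reference group. It and the minima on both sides were optimised at B3LYP-D3(BJ)/def2-SVP. Every other level below is a single point on those geometries.

What do I want to know? How high is the barrier at the geometry's own level? What is the reaction energy there? How far does each number differ at the other levels?

Here the level is B3LYP-D3(BJ)/def2-SVP in the gas phase, energies are told in electronic energy and a barrier is measured from the separated molecules, save where something else is named.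

I begin with the geometry's own level. The calculation finds a barrier of 17.7 kcal/mol in electronic energy above the separated molecules at B3LYP-D3(BJ)/def2-SVP in the gas phase. Beside it stands a -7.7 kcal/mol reaction energy in electronic energy between the separate, relaxed molecules of the two sides at B3LYP-D3(BJ)/def2-SVP in the gas phase.

Now the other levels, one functional after another, one basis set after another. What does B3LYP/def2-SVP make of this saddle point? The answer is a barrier of 26.2 kcal/mol in electronic energy above the separated molecules at B3LYP/def2-SVP//B3LYP-D3(BJ)/def2-SVP in the gas phase. Beside it stands a 1.5 kcal/mol reaction energy in electronic energy between the separate, relaxed molecules of the two sides at B3LYP/def2-SVP//B3LYP-D3(BJ)/def2-SVP in the gas phase. In electronic energy in the gas phase, the change from B3LYP-D3(BJ)/def2-SVP to B3LYP/def2-SVP//B3LYP-D3(BJ)/def2-SVP raises the barrier, counted from the separated molecules, by 8.5 kcal/mol.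

I change the basis set. Here I get a barrier of 24.8 kcal/mol in electronic energy above the separated molecules at B3LYP/6-31G(d)//B3LYP-D3(BJ)/def2-SVP in the gas phase. With it comes a 0.5 kcal/mol reaction energy in electronic energy between the separate, relaxed molecules of the two sides at B3LYP/6-31G(d)//B3LYP-D3(BJ)/def2-SVP in the gas phase. In electronic energy in the gas phase, the change from B3LYP-D3(BJ)/def2-SVP to B3LYP/6-31G(d)//B3LYP-D3(BJ)/def2-SVP raises the barrier, counted from the separated molecules, by 7.1 kcal/mol.

I keep that basis set and change the functional. This single point gives a barrier of 18.5 kcal/mol in electronic energy above the separated molecules at M06-2X/6-31G(d)//B3LYP-D3(BJ)/def2-SVP in the gas phase. The two sides stand at a -14.8 kcal/mol reaction energy in electronic energy between the separate, relaxed molecules of the two sides at M06-2X/6-31G(d)//B3LYP-D3(BJ)/def2-SVP in the gas phase. In electronic energy in the gas phase, the change from B3LYP-D3(BJ)/def2-SVP to M06-2X/6-31G(d)//B3LYP-D3(BJ)/def2-SVP moves the barrier, counted from the separated molecules, by 0.8 kcal/mol: the two values count as about the same.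

One functional remains, in two basis sets. What does PBE0-D3(BJ)/def2-SVP say? It gives a barrier of 15.2 kcal/mol in electronic energy above the separated molecules at PBE0-D3(BJ)/def2-SVP//B3LYP-D3(BJ)/def2-SVP in the gas phase. Beside it stands a -15.1 kcal/mol reaction energy in electronic energy between the separate, relaxed molecules of the two sides at PBE0-D3(BJ)/def2-SVP//B3LYP-D3(BJ)/def2-SVP in the gas phase. In electronic energy in the gas phase, the change from B3LYP-D3(BJ)/def2-SVP to PBE0-D3(BJ)/def2-SVP//B3LYP-D3(BJ)/def2-SVP lowers the barrier, counted from the separated molecules, by 2.5 kcal/mol.

Now its second basis set. The calculation arrives at a barrier of 18.7 kcal/mol in electronic energy above the separated molecules at PBE0-D3(BJ)/def2-TZVP//B3LYP-D3(BJ)/def2-SVP in the gas phase. With it comes a -9.6 kcal/mol reaction energy in electronic energy between the separate, relaxed molecules of the two sides at PBE0-D3(BJ)/def2-TZVP//B3LYP-D3(BJ)/def2-SVP in the gas phase. In electronic energy in the gas phase, the change from B3LYP-D3(BJ)/def2-SVP to PBE0-D3(BJ)/def2-TZVP//B3LYP-D3(BJ)/def2-SVP moves the barrier, counted from the separated molecules, by 1.0 kcal/mol: the two values count as about the same.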